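What does the saddle point of this step look like, and how high does it stand?

The reaction as drawn: `[CH3:9][C@@:4]1([O:1][C:2](=[O:3])C)C(=O)C(=C2C=C(C)OC=C2[C@@H]1O)C[C@@H](C1=CC(=O)C[C@@H](O1)C)C>>[C:2](C)(=[O:1])[OH:3].[C:4]1([C@H](C2=COC(=CC2=C(C[C@H](C)C2O[C@@H](C)CC(C=2)=O)C1=O)C)O)=[CH2:9]`.

The reaction is a loss of acetic acid from an acetate.

Reading the labels carefully, for my own sake. C4 is a ring carbon carrying four groups: the acetate oxygen O1, the methyl carbon C9, a ketone carbon, and a ring carbon with a hydroxyl group. The acetate unit runs O1, C2, O3, with O3 as its carbonyl oxygen in the reactant. H9 is one of the three methyl hydrogens on C9.

Bond bookkeeping: O3-H9 forms, O1-C4 breaks, C9-H9 breaks. Besides these, C2-O3 becomes a single bond, C2-O1 becomes a double bond, and C4-C9 turns into a double bond. The two acetate oxygens swap roles: in the acetic acid, O3 is the hydroxyl oxygen and O1 the carbonyl oxygen. In the product, C9 is a methylene end on C4, and the ketone and the hydroxyl group stand as they did in the reactant.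

Open questions. How stretched is O1-C4 at the saddle point? Is H9 closer to O3 or to C9 there? How much double-bond character do C2-O1 and C4-C9 show, and do the two carbon-oxygen bonds of the acetate unit come out alike?

Lengths first. The computation yields O1-C4 of length 1.46 Å at the path's start, beside C9-H9 measuring 1.08 Å in the path's first minimum. Over to the other picture: the computed structure has O3-H9 of length 1.38 Å and O1-C4 at 2.09 Å and C9-H9 at 1.27 Å in the transition state. The acetic acid carries O3-H9 at 0.98 Å at the path's end.

Now how far each bond has changed: the bond orders are of Wiberg's kind, by GFN2-xTB. Around H9 the calculation finds C9-H9 with a bond order of 0.51 in the transition state and O3-H9 with a bond order of 0.29. The carbon-oxygen bond to the ring comes out as O1-C4 with a bond order of 0.26. Inside the acetate unit stand C2-O3 with a bond order of 1.46 and C2-O1 with a bond order of 1.43. The ring carbon and its methyl carbon carry C4-C9 with a bond order of 1.37.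

Now the energy. Values are gas-phase electronic energy, counted from the minimum at the start of the path. Energies and structures stem from OrbMol v2 (a neural network potential). The potential imitates ωB97M-V in def2-TZVPD. The electronic energies were corrected by a small network taught on related steps at the potential's target DFT level. How high is the saddle point? This step carries a 44.3 kcal/mol barrier. And where do the products lie? The calculation shows an energy change of 5.2 kcal/mol between the two end minima, the products lying together as one complex. The barrier belongs to a single initial conformer. Zero-point energy is left out of the electronic energies, and a hydrogen moves in this step. Not drawn is a hydrogen bond at the transition state and at the end, from a hydroxyl hydrogen to O1.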